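What happens to this ring when dinitrogen leaves, and what barrier comes with that step?

Read the groups off the drawing. In `COC(=O)[C:7]1=[C:9](CC#N)[CH2:5][N:2]=[N:4][CH2:8]1>>COC(=O)[C:7]([C:9](CC#N)=[CH2:5])=[CH2:8].[N:2]#[N:4]`, a methyl ester sits on C7 and a cyanomethyl group sits on C9, and these two carbons are joined by the carbon-carbon double bond of the ring. C5 is the methylene carbon next to C9, and C8 is the methylene carbon next to C7.

The step drawn here, read from left to right, is a retro-Diels-Alder loss of dinitrogen from a 3,6-dihydropyridazine to a diene.

The reactant is a six-membered ring. Going round it, the atoms are C7, C9, C5, N2, N4 and C8. The two nitrogens are joined to each other by a double bond, and each carries one ring carbon: N2 is bonded to C5, and N4 is bonded to C8. The ester group and the side chain with its cyano group lie outside the ring, and the bonds inside them stay as drawn.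

Now the changes. C5-N2 breaks and C8-N4 breaks, and this opens the ring in two places and releases the nitrogen pair. N4-N2 rises to a triple bond. C5-C9 rises to a double bond, C7-C8 rises to a double bond, and C9-C7 drops to a single bond. The products are dinitrogen, `N#N`, and the open-chain diene `[CH2:5]=[C:9](CC#N)[C:7](=[CH2:8])C(=O)OC`. Its new double bonds end at the methylene carbons C5 and C8, and each of these now bears two hydrogens and a single carbon neighbour, with nitrogen gone from both.

Gas phase, electronic energies, barriers from the reactant at its lowest located minimum; the geometries come from B3LYP-D3(BJ)/def2-SVP.

This step's barrier is 11.8 kcal/mol at B3LYP/def2-SVP and 10.9 kcal/mol at B3LYP-D3(BJ)/def2-SVP: it moves by -0.9 kcal/mol.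

Its class, 326 steps computed alike, has a median of -0.2 kcal/mol for that change, with eight of ten from -0.8 kcal/mol to +0.4 kcal/mol: this step lies under the lower end of that span.

The class's median move, -0.2 kcal/mol, is small: what counts on a next step of this class computed alike is the allowance: the barrier at B3LYP/def2-SVP with the median added came within 0.6 kcal/mol of the barrier at B3LYP-D3(BJ)/def2-SVP in eight of ten or more of these steps.

On this step itself 11.8 kcal/mol with the median added gives 11.6 kcal/mol, 0.7 kcal/mol from the 10.9 kcal/mol at B3LYP-D3(BJ)/def2-SVP: outside that allowance.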